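`CCC(=O)[C@:8]1(C)[CH:9]=[CH:2][CH2:4][S:6]1(=O)=O`

One position varies in this series: the group on C8, tried as propanoyl, 4-nitrophenyl, 4-pyridyl, 4-(trifluoromethyl)phenyl, phenyl, 4-methoxyphenyl and tert-butyl. Every reactant is a five-membered ring of one sulfur and four carbons, with two oxygens on the sulfur and one double bond in the ring. Propanoyl as the worked example: `CCC(=O)[C@:8]1(C)[CH:9]=[CH:2][CH2:4][S:6]1(=O)=O>>CCC(=O)/[C:8](C)=[CH:9]/[CH:2]=[CH2:4].O=[S:6]=O`. Two bonds break and none forms. C8-S6 breaks and C4-S6 breaks, and the sulfur leaves with its two oxygens as sulfur dioxide. The four ring carbons stay joined as a diene chain: C8-C9 rises to a double bond, C2-C4 rises to a double bond, and C9-C2 drops to a single bond. All seven members share this list of bonds. The propanoyl transition state has its carbonyl group turned s-trans to the forming C8-C9 double bond.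

What differs sits right at a reacting atom. C8 is one of the two carbons bonded to sulfur, and it bears a methyl group in every member plus the varied group. C4 is the other, a methylene end in every member. As drawn, the groups on C8 come in three kinds. Five members attach a six-membered ring through a ring carbon: phenyl bare, then 4-nitrophenyl, 4-(trifluoromethyl)phenyl and 4-methoxyphenyl with their extra group on the ring carbon opposite the attachment, and 4-pyridyl with a ring nitrogen at that opposite spot. Propanoyl attaches through a carbonyl carbon. The tert-butyl group attaches through a saturated carbon carrying three methyl groups.

Open questions: how high is the barrier for each group, and what else moves from member to member?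

The level is ωB97M-V/def2-TZVP//B3LYP-D3(BJ)/def2-SVP in the gas phase and the energies are given in electronic energy, unless something else is named; a barrier is counted from the reactant at its lowest located minimum. Start with propanoyl against a ring member: the barrier in electronic energy above the reactant at its lowest located minimum at ωB97M-V/def2-TZVP//B3LYP-D3(BJ)/def2-SVP in the gas phase for the propanoyl member, 33.7 kcal/mol, is higher than that for the 4-nitrophenyl member, 32.6 kcal/mol. The next pair is two more ring members: the barrier in electronic energy above the reactant at its lowest located minimum at ωB97M-V/def2-TZVP//B3LYP-D3(BJ)/def2-SVP in the gas phase for the 4-pyridyl member, 32.6 kcal/mol, and that for the 4-(trifluoromethyl)phenyl member, 32.5 kcal/mol, are about the same. Then the bare ring beside its methoxy relative: the barrier in electronic energy above the reactant at its lowest located minimum at ωB97M-V/def2-TZVP//B3LYP-D3(BJ)/def2-SVP in the gas phase for the phenyl member, 32.1 kcal/mol, and that for the 4-methoxyphenyl member, 31.8 kcal/mol, are about the same. Left over is the saturated group, with a 33.1 kcal/mol barrier in electronic energy above the reactant at its lowest located minimum at ωB97M-V/def2-TZVP//B3LYP-D3(BJ)/def2-SVP in the gas phase for the tert-butyl member. The whole spread comes to a range of 1.9 kcal/mol between the lowest and the highest value of the barrier in electronic energy above the reactant at its lowest located minimum at ωB97M-V/def2-TZVP//B3LYP-D3(BJ)/def2-SVP in the gas phase in the series. Beside it stands a range of 2.5 kcal/mol between the lowest and the highest value of the barrier in electronic energy above the reactant at its lowest located minimum at B3LYP-D3(BJ)/def2-SVP in the gas phase in the series.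

Does the reaction energy move from member to member along with the barrier? Here the calculation gives a reaction energy for the propanoyl member of 13.8 kcal/mol in electronic energy between the separate, relaxed molecules of the two sides at ωB97M-V/def2-TZVP//B3LYP-D3(BJ)/def2-SVP in the gas phase and a reaction energy for the 4-nitrophenyl member of 13.6 kcal/mol in electronic energy between the separate, relaxed molecules of the two sides at ωB97M-V/def2-TZVP//B3LYP-D3(BJ)/def2-SVP in the gas phase. Next to these stand a reaction energy for the 4-pyridyl member of 13.6 kcal/mol in electronic energy between the separate, relaxed molecules of the two sides at ωB97M-V/def2-TZVP//B3LYP-D3(BJ)/def2-SVP in the gas phase and a reaction energy for the 4-(trifluoromethyl)phenyl member of 13.9 kcal/mol in electronic energy between the separate, relaxed molecules of the two sides at ωB97M-V/def2-TZVP//B3LYP-D3(BJ)/def2-SVP in the gas phase. The remaining three are a reaction energy for the phenyl member of 14.4 kcal/mol in electronic energy between the separate, relaxed molecules of the two sides at ωB97M-V/def2-TZVP//B3LYP-D3(BJ)/def2-SVP in the gas phase, a reaction energy for the 4-methoxyphenyl member of 14.8 kcal/mol in electronic energy between the separate, relaxed molecules of the two sides at ωB97M-V/def2-TZVP//B3LYP-D3(BJ)/def2-SVP in the gas phase and a reaction energy for the tert-butyl member of 15.9 kcal/mol in electronic energy between the separate, relaxed molecules of the two sides at ωB97M-V/def2-TZVP//B3LYP-D3(BJ)/def2-SVP in the gas phase.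

Now the saddle points, where two bonds to sulfur are breaking. A convention for this part: by bond order is meant the Wiberg bond order in the IAO basis, by charge the IAO charge, at B3LYP-D3(BJ)/def2-SVP. Where on the path do they lie? The transition state is central in all seven members.

How long are C8-S6 and C4-S6 at that point? The optimised structures have 2.44 Å for C8-S6 and 2.26 Å for C4-S6 at the transition state of the propanoyl member, alongside 2.44 Å for C8-S6 and 2.29 Å for C4-S6 at the transition state of the 4-nitrophenyl member. Two further pairs are 2.43 Å for C8-S6 and 2.30 Å for C4-S6 at the transition state of the 4-pyridyl member and 2.45 Å for C8-S6 and 2.28 Å for C4-S6 at the transition state of the 4-(trifluoromethyl)phenyl member. Then come 2.46 Å for C8-S6 and 2.27 Å for C4-S6 at the transition state of the phenyl member, 2.49 Å for C8-S6 and 2.25 Å for C4-S6 at the transition state of the 4-methoxyphenyl member and 2.48 Å for C8-S6 and 2.26 Å for C4-S6 at the transition state of the tert-butyl member.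

And the charge on the atom that bears the varied group? Taking one member of each kind of group, the computed structures carry -0.05 e on C8 at the transition state of the propanoyl member, 0.01 e on C8 at the transition state of the phenyl member and 0.03 e on C8 at the transition state of the tert-butyl member.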